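Start with what you can read off the drawing: `c1ccc([N+:6](=[CH2:5])[O-:9])cc1.Fc1ccc([C:7]#[CH:1])cc1>>Fc1ccc([C:7]2=[CH:1][O:9][N:6](c3ccccc3)[CH2:5]2)cc1`. On one side stands the nitrone `[CH2:5]=[N+:6]([O-:9])c1ccccc1`. N6 carries a phenyl group and sits between the two reacting atoms, the methylene carbon C5 and the oxygen O9, which bears the negative formal charge. On the other side stands the alkyne `[CH:1]#[C:7]c1ccc(F)cc1`, where C1 carries a hydrogen and C7 carries the 4-fluorophenyl group.

What changes in the second member? Its alkyne is `[CH:1]#[C:7]c1ccccn1`, with a 2-pyridyl group on C7. Everything else stays as drawn. The varied group therefore sits directly on an atom that gains a bond. C5-C7 forms and O9-C1 forms, so a ring of five atoms closes.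

What would you expect from the structures alone? The forecaster reasoned that the nitrone should attack as the nucleophile and that the alkyne should serve as the electron-poor partner. The forecaster judged the 4-fluorophenyl group to be close to plain phenyl in its effect on the triple bond. The forecaster argued that the ring nitrogen of the 2-pyridyl group would draw density out of the triple bond and make it more electrophilic. It reasoned that one ring nitrogen should shift the frontier orbitals of the alkyne only moderately. The forecaster concluded that the 2-pyridyl member would have the lower barrier and that the gap would be moderate.

Unless something else is named, barriers are counted from the separated molecules and given in electronic energy, in the gas phase, at ωB97M-V/def2-TZVP//B3LYP-D3(BJ)/def2-SVP. The blind forecast that the 2-pyridyl member would have the lower barrier holds: the barrier in electronic energy above the separated molecules at ωB97M-V/def2-TZVP//B3LYP-D3(BJ)/def2-SVP in the gas phase for the 2-pyridyl member, 7.6 kcal/mol, is lower than that for the 4-fluorophenyl member, 11.1 kcal/mol. On the size of the gap, the blind forecast of 1.5 kcal/mol for the gap by which the 2-pyridyl member would lie below the other, both barriers taken in electronic energy above the separated molecules at ωB97M-V/def2-TZVP//B3LYP-D3(BJ)/def2-SVP in the gas phase, came out 2.0 kcal/mol too small, which counts as a hit.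

How do the two members compare, read from one to the other? The barrier in electronic energy above the separated molecules at ωB97M-V/def2-TZVP//B3LYP-D3(BJ)/def2-SVP in the gas phase of the 2-pyridyl member lies 3.5 kcal/mol below that of the 4-fluorophenyl member.

Now open up each transition state. By bond order is meant the Wiberg bond order in the IAO basis, by charge the IAO charge, at B3LYP-D3(BJ)/def2-SVP. Take C5-C7, the bond that ends on the varied carbon, and set O9-C1 beside it. How far has each come? C5-C7 and O9-C1 are about equally far along at the transition state of the 4-fluorophenyl member, and at the transition state of the 2-pyridyl member, C5-C7 and O9-C1 are about equally far along.

Where on the path do you find these structures? The transition state is early in both members. Now put the two members side by side: the two members are about the same in the share of its change in bond order that C5-C7 has made, the share of its change in bond order that O9-C1 has made, the charge on C5, the charge on O9, the charge on C7 and the charge on C1, all at the transition state.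

And where does the step end? The reaction energy in electronic energy between the separate, relaxed molecules of the two sides at ωB97M-V/def2-TZVP//B3LYP-D3(BJ)/def2-SVP in the gas phase for the 4-fluorophenyl member, -52.5 kcal/mol, is higher than that for the 2-pyridyl member, -57.3 kcal/mol.

Here is one more pair of barriers for you to set against the gap above: the barrier in electronic energy above the separated molecules at B3LYP-D3(BJ)/def2-SVP in the gas phase for the 2-pyridyl member, 2.0 kcal/mol, is lower than that for the 4-fluorophenyl member, 6.3 kcal/mol.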